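In `C[Si](C)(C)[C:9]1=[CH:5][O:6][C:7]1(C)C>>C[Si](C)(C)[C:9](=[C:7](C)C)[CH:5]=[O:6]`, a trimethylsilyl group sits on C9 and two methyl groups sit on C7, while C5 carries one hydrogen. The step drawn here, read from left to right, is a four-electron ring opening of a 2H-oxete. The reactant `C[C:7]1(C)[O:6][CH:5]=[C:9]1[Si](C)(C)C` is a ring of four atoms: C9, C5, O6 and C7 in turn, with C7 bonded back to C9. C9 and C5 share the ring's one double bond, and O6 is the only atom in the ring that is not carbon. Neither C7 nor C9 carries a hydrogen. The bond that breaks is O6-C7. O6-C5 rises to a double bond, and C5 with its hydrogen and O6 make up an aldehyde group. C9-C7 rises to a double bond. C5-C9 drops to a single bond. The product `C[C:7](C)=[C:9]([CH:5]=[O:6])[Si](C)(C)C` is an open-chain aldehyde, and its alkene carbon C9 bears the aldehyde group and the trimethylsilyl group. Every barrier is taken from the reactant at its lowest located minimum; one level serves throughout, B3LYP-D3(BJ)/def2-SVP, and the energies are electronic; a solvent model enters by single points alone, on the geometries optimised in the gas phase. This step's barrier is 21.4 kcal/mol in a conductor-like polarizable continuum model of acetonitrile and 21.9 kcal/mol in the SMD (solvation model based on density) continuum model of acetonitrile; that makes a shift of +0.5 kcal/mol. Looking at all 318 counted steps of this class, this change of model moves the barrier by +0.3 kcal/mol in the median; +0.1 kcal/mol to +0.5 kcal/mol covers eight of ten steps; this step is one of the counted; it lies at the upper edge of that span. Turning to a further step of this class, add 0.3 kcal/mol to the value in the conductor-like model of acetonitrile, and the result estimates that step's barrier in the SMD model of acetonitrile; that estimate has a margin of 0.2 kcal/mol, the span's greatest distance from the median; that margin is on the change of model alone; at 0.2 kcal/mol the margin is over half of the median's 0.3 kcal/mol: the rule says which way the barrier shifts rather than how far. On the present step 21.4 kcal/mol plus 0.3 kcal/mol comes out at 21.7 kcal/mol; the calculation in the SMD model of acetonitrile gives 21.9 kcal/mol; the two lie 0.2 kcal/mol apart, inside the margin; the barrier in the conductor-like model of acetonitrile, left as it is, lies 0.5 kcal/mol from the value computed in the SMD model of acetonitrile.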